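`CC(=O)[N:2]([CH:5]=[O:6])[CH3:9]`

We begin with a ring of four atoms at the transition state: C9, N2, C5 and O6. Neither structure as drawn has a ring, and the ring belongs to the transition state alone. Here is the reaction on the board: `CC(=O)[N:2]([CH:5]=[O:6])[CH3:9]>>CC(=O)/[N:2]=[CH:5]/[O:6][CH3:9]`.

Let us read the left side. N2 carries three carbon neighbours: the acetyl carbon, the methyl carbon C9 and the formyl carbon C5. O6 is the formyl oxygen, with C5 as its one neighbour. Now the right side. N2 has two carbon neighbours, the acetyl carbon and C5, and O6 has two as well, C5 and C9. The methyl group C9 passes from N2 to O6, so C9-O6 forms and C9-N2 breaks. N2-C5 rises to a double bond, and C5-O6 drops to a single bond. The acetyl group is drawn the same on both sides.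

Three things are open on our board: where the transition state lies, what barrier belongs to it, and what lengths C9 has there to its two partners. Two conventions go up beside them. What follows is electronic energy at B3LYP-D3(BJ)/def2-SVP in the gas phase wherever nothing else is named, with each barrier counted from the minimum at the reactant end of the path. Also, by bond order is meant the Wiberg bond order in the IAO basis.

We walk the path from the reactant end, with our eyes on C9 and on its two partners, N2 and O6. 4% into the stretch of the path in which the bonds change, the electronic energy at B3LYP-D3(BJ)/def2-SVP in the gas phase stands at 31.3 kcal/mol above the minimum at the reactant end of the path; C9-O6 is 2.42 Å long (bond order 0.02), C9-N2 is 1.75 Å long (0.88).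

Where does the transition state lie? The transition state lies at 56% of the stretch of the path in which the bonds change. Judged by how far the bond changes have come, the transition state is central.

What lengths and bond orders do C9-O6 and C9-N2 have at that saddle? 56% into the stretch of the path in which the bonds change, the electronic energy at B3LYP-D3(BJ)/def2-SVP in the gas phase stands at 74.0 kcal/mol above the minimum at the reactant end of the path; C9-O6 is 2.08 Å long (bond order 0.40), C9-N2 is 2.20 Å long (0.40).

How high is the saddle above the reactant end? The climb comes out as a barrier in electronic energy above the minimum at the reactant end of the path at B3LYP-D3(BJ)/def2-SVP in the gas phase that comes to 74.0 kcal/mol. Right beside that comes a barrier in electronic energy above the minimum at the reactant end of the path at ωB97M-V/def2-TZVP//B3LYP-D3(BJ)/def2-SVP in the gas phase that comes to 75.5 kcal/mol. The path runs in one stage.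

Beyond the saddle we return to C9, O6 and N2. 98% into the stretch of the path in which the bonds change, the electronic energy at B3LYP-D3(BJ)/def2-SVP in the gas phase stands at 43.5 kcal/mol above the minimum at the reactant end of the path; C9-O6 is 1.61 Å long (bond order 0.85), C9-N2 is 2.36 Å long (0.04).

At 98% of that stretch the path is not yet at its end: the energy there lies 23.3 kcal/mol above the minimum at the product end of the path. For the whole step the calculation gives a reaction energy in electronic energy between the minima at the two ends of the path at B3LYP-D3(BJ)/def2-SVP in the gas phase that comes to 20.2 kcal/mol.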